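Student: If a paper quotes a barrier for this cycloaddition, how far does that number depend on the level at which it was obtained?

Tutor: Let us begin with the two molecules as drawn. In `C[C:5]#[N+:8][N-:7]c1ccccc1` the carbon C5 carries a methyl group and is triply bonded to N8, which bears a formal positive charge. N8 is joined to N7, which bears the formal negative charge and carries the phenyl ring. In `C[C:1]#[C:3]C(F)(F)F` the alkyne carbon C1 carries a methyl group and C3 carries the trifluoromethyl group. The product `C[c:5]1[n:8][n:7](-c2ccccc2)[c:3](C(F)(F)F)[c:1]1C` is a five-membered ring. To close it, C5-C1 forms and N7-C3 forms. This places the two methyl-bearing carbons side by side, and the trifluoromethyl-bearing carbon next to the nitrogen that holds the phenyl ring. In the drawing the triple bonds C5-N8 and C1-C3 are no longer triple in the ring.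

The saddle point and the minima on both sides of it were optimised at B3LYP-D3(BJ)/def2-SVP in the gas phase. Every other level is a single point on those same structures. How high is the barrier at each level, and how does each one stand against the level of the geometries?

A convention comes before any energy: unless something else is named, an energy here is an electronic energy at B3LYP-D3(BJ)/def2-SVP in the gas phase, and a barrier is counted from the complex of the two partners.

For the climb from the complex to the saddle point, the barrier in electronic energy above the complex of the two partners in the gas phase, always with the saddle point and the minima on both sides as optimised at B3LYP-D3(BJ)/def2-SVP, comes to 8.1 kcal/mol at B3LYP-D3(BJ)/def2-SVP, 9.2 kcal/mol at M06-2X/6-31G(d), 11.2 kcal/mol at M06-2X/def2-TZVP, 7.6 kcal/mol at PBE0-D3(BJ)/def2-SVP, 8.2 kcal/mol at PBE0-D3(BJ)/def2-TZVP and 9.7 kcal/mol at ωB97M-V/def2-TZVP.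

The reaction energies deserve a paragraph of their own. With the level of the geometries the ring closure comes with a -99.9 kcal/mol reaction energy in electronic energy between the minima at the two ends of the path at B3LYP-D3(BJ)/def2-SVP in the gas phase. The single points yield a -106.8 kcal/mol reaction energy in electronic energy between the minima at the two ends of the path at M06-2X/6-31G(d)//B3LYP-D3(BJ)/def2-SVP in the gas phase and a -99.3 kcal/mol reaction energy in electronic energy between the minima at the two ends of the path at M06-2X/def2-TZVP//B3LYP-D3(BJ)/def2-SVP in the gas phase. Next come a -110.4 kcal/mol reaction energy in electronic energy between the minima at the two ends of the path at PBE0-D3(BJ)/def2-SVP//B3LYP-D3(BJ)/def2-SVP in the gas phase and a -104.5 kcal/mol reaction energy in electronic energy between the minima at the two ends of the path at PBE0-D3(BJ)/def2-TZVP//B3LYP-D3(BJ)/def2-SVP in the gas phase. The remaining level has a -104.2 kcal/mol reaction energy in electronic energy between the minima at the two ends of the path at ωB97M-V/def2-TZVP//B3LYP-D3(BJ)/def2-SVP in the gas phase.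

Now the shifts of the barrier, in the same order of levels. Going from B3LYP-D3(BJ)/def2-SVP to M06-2X/6-31G(d)//B3LYP-D3(BJ)/def2-SVP, in electronic energy in the gas phase, raises the barrier, counted from the complex of the two partners, by 1.1 kcal/mol. Going from B3LYP-D3(BJ)/def2-SVP to M06-2X/def2-TZVP//B3LYP-D3(BJ)/def2-SVP, in electronic energy in the gas phase, raises the barrier, counted from the complex of the two partners, by 3.1 kcal/mol. Going from B3LYP-D3(BJ)/def2-SVP to PBE0-D3(BJ)/def2-SVP//B3LYP-D3(BJ)/def2-SVP, in electronic energy in the gas phase, moves the barrier, counted from the complex of the two partners, by 0.5 kcal/mol, which counts as about the same. Going from B3LYP-D3(BJ)/def2-SVP to PBE0-D3(BJ)/def2-TZVP//B3LYP-D3(BJ)/def2-SVP, in electronic energy in the gas phase, moves the barrier, counted from the complex of the two partners, by 0.2 kcal/mol, which counts as about the same. Finally, going from B3LYP-D3(BJ)/def2-SVP to ωB97M-V/def2-TZVP//B3LYP-D3(BJ)/def2-SVP, in electronic energy in the gas phase, raises the barrier, counted from the complex of the two partners, by 1.7 kcal/mol.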